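The step as drawn: `O=C1CC[N+:9](=[CH2:7])[N-:8]1.C1CC1[C:6]#[CH:2]>>O=C1CC[N:9]2[CH2:7][C:6](C3CC3)=[CH:2][N:8]12`. On the left molecule, N9 carries the positive charge and a double bond to the methylene carbon C7. N8 sits next to it in the ring, carries the negative charge and is bonded to the ring carbonyl carbon. On the alkyne, C6 bears the cyclopropyl group, while C2 is the terminal carbon with its one hydrogen. C7-C6 forms and N8-C2 forms. C7-N9 drops to a single bond and C6-C2 drops to a double bond. The product `O=C1CCN2CC(C3CC3)=CN12` is a pair of fused five-membered rings.

The step drawn here, read from left to right, is a 1,3-dipolar cycloaddition of an azomethine imine to an alkyne.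

The forecaster reasoned that the acyl group and the ring would stabilize the dipole. It judged that distorting the dipole would be the main cost, and it assumed that the alkyne would distort easily. It thought the cyclopropyl group would act as a mild donor and should lower the barrier a little. For the overall energy, the forecaster reasoned that two strong new sigma bonds and a ring double bond would outweigh the lost alkyne pi bond and the delocalized dipole.

Now the numbers. From here on, unless something else is named, barriers are counted from the separated molecules and given in electronic energy, in the gas phase, at ωB97M-V/def2-TZVP//B3LYP-D3(BJ)/def2-SVP. The calculation lands on an 11.3 kcal/mol barrier above the separated molecules, in electronic energy at ωB97M-V/def2-TZVP//B3LYP-D3(BJ)/def2-SVP in the gas phase. Concerning the barrier, the blind forecast of 16.0 kcal/mol for the barrier in electronic energy above the separated molecules at ωB97M-V/def2-TZVP//B3LYP-D3(BJ)/def2-SVP in the gas phase was 4.7 kcal/mol too high.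

Where does the count start? The complex as zero gives a 17.2 kcal/mol barrier above the complex of the two partners, in electronic energy at ωB97M-V/def2-TZVP//B3LYP-D3(BJ)/def2-SVP in the gas phase. The same two zeros can also be compared at the level that built the geometries. Counted from the complex of the two partners the barrier in electronic energy at B3LYP-D3(BJ)/def2-SVP in the gas phase is 6.9 kcal/mol higher than counted from the separated molecules. One caution: in a basis of this size each partner borrows the other's basis functions once the two are close, which lowers the complex and the transition state by a few kcal/mol against the separated molecules (basis-set superposition).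

Next, the level of theory, with the structures kept fixed. Level after level on the same structures (the saddle point and the minima on both sides, from B3LYP-D3(BJ)/def2-SVP), the barrier in electronic energy above the separated molecules in the gas phase reads 7.4 kcal/mol at B3LYP-D3(BJ)/def2-SVP, 11.5 kcal/mol at B3LYP-D3(BJ)/def2-TZVP, 9.2 kcal/mol at PBE0-D3(BJ)/def2-TZVP, 11.7 kcal/mol at ωB97X-D/6-311+G(d,p) and 11.3 kcal/mol at ωB97M-V/def2-TZVP. Each shift is worth noting separately, starting with the larger basis on the same functional: set against B3LYP-D3(BJ)/def2-SVP, B3LYP-D3(BJ)/def2-TZVP//B3LYP-D3(BJ)/def2-SVP raises the barrier, counted from the separated molecules, by 4.1 kcal/mol; both barriers are in electronic energy in the gas phase. Then, set against B3LYP-D3(BJ)/def2-SVP, PBE0-D3(BJ)/def2-TZVP//B3LYP-D3(BJ)/def2-SVP raises the barrier, counted from the separated molecules, by 1.8 kcal/mol; both barriers are in electronic energy in the gas phase. And for the last one, set against B3LYP-D3(BJ)/def2-SVP, ωB97X-D/6-311+G(d,p)//B3LYP-D3(BJ)/def2-SVP raises the barrier, counted from the separated molecules, by 4.3 kcal/mol; both barriers are in electronic energy in the gas phase.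

Last, where the step leads. The two sides differ by a reaction energy that comes to -58.2 kcal/mol between the separate, relaxed molecules of the two sides, in electronic energy at ωB97M-V/def2-TZVP//B3LYP-D3(BJ)/def2-SVP in the gas phase. The blind forecast of -48.0 kcal/mol for the reaction energy in electronic energy between the separate, relaxed molecules of the two sides at ωB97M-V/def2-TZVP//B3LYP-D3(BJ)/def2-SVP in the gas phase was 10.2 kcal/mol too high. The path itself has a reaction energy that comes to -52.3 kcal/mol between the minima at the two ends of the path, in electronic energy at ωB97M-V/def2-TZVP//B3LYP-D3(BJ)/def2-SVP in the gas phase. Its geometry level has a reaction energy that comes to -53.1 kcal/mol between the minima at the two ends of the path, in electronic energy at B3LYP-D3(BJ)/def2-SVP in the gas phase.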